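`FC(F)(F)[C:3]1=[CH:4][C@@H:2](C2CC2)[O:7]1>>FC(F)(F)[C:3](/[CH:4]=[CH:2]/C1CC1)=[O:7]`

`CO[C@@H:2]1[CH:4]=[C:3](C(F)(F)F)[O:7]1>>CO/[CH:2]=[CH:4]/[C:3](C(F)(F)F)=[O:7]`

Read from left to right, both reactions drawn here are of one class: each is a four-electron ring opening of a 2H-oxete.

The single change between the two structures is the group on C2, a cyclopropyl group in the cyclopropyl member and a methoxy group in the methoxy member. Each reactant is a four-membered ring of three carbons and one oxygen. In both members the ring runs from O7 through C2, C4 and C3 back to O7, with a double bond between C3 and C4. C3 carries a trifluoromethyl group, C4 carries one hydrogen, and C2 carries one hydrogen beside the changed group. The cyclopropyl group is a three-membered carbon ring. It is joined to C2 through one ring carbon, and the methoxy group is joined to C2 through its oxygen atom. The changed group sits directly on C2, a reacting atom and one end of the bond that breaks. In both members O7-C2 breaks and the ring opens. O7-C3 rises to a double bond, C3-C4 drops to a single bond, and C4-C2 rises to a double bond. Each product is an open-chain trifluoromethyl ketone, with O7 as the carbonyl oxygen on C3 and a trans double bond between C4 and C2, and the changed group remains on C2.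

All barriers here come from one level, B3LYP-D3(BJ)/def2-SVP, in the gas phase; a gap is called only where it is larger than 1.0 kcal/mol; both members' barriers are counted from the reactant at its lowest located minimum; one set of geometries, from B3LYP-D3(BJ)/def2-SVP, serves both kinds of energy, and the harmonic frequencies come from there too; a free energy here means 298.15 K and an ideal gas at 1 atm for every molecule. In electronic energy, the cyclopropyl member has a barrier of 17.5 kcal/mol and the methoxy member one of 8.6 kcal/mol; the gap is 8.9 kcal/mol, and the lower barrier is the methoxy member's. In free energy one finds a barrier of 15.9 kcal/mol for the cyclopropyl member and of 7.5 kcal/mol for the methoxy member, a gap of 8.4 kcal/mol with the methoxy member as the lower. The barriers move by -1.6 kcal/mol for the cyclopropyl member and by -1.1 kcal/mol for the methoxy member between electronic energy and free energy: the gap (the methoxy member's barrier less the cyclopropyl member's) goes from -8.9 kcal/mol to -8.4 kcal/mol and so moves by 0.5 kcal/mol. For the 368 pairs counted in this class, which 264 reactions make up, 1.9 kcal/mol is the median size of a barrier's move and 0.4 kcal/mol that of a gap's; eight of ten gaps move by 1.0 kcal/mol or less; of the 296 pairs whose gap is called in electronic energy, the order is kept in free energy by 282, turned round by none and too close to call for 14; the count holds this pair too. Where a further pair of the class comes in, what the gap is in electronic energy serves as the estimate in free energy, and 1.0 kcal/mol is what eight of ten keep within; the barriers themselves move at least twice as far: 1.9 kcal/mol in the median against 0.4 kcal/mol; what is counted is how the change of the kind of energy carries through a pair, not the error of the harmonic treatment. This pair's own move of the gap, 0.5 kcal/mol, lies within the 1.0 kcal/mol of eight in ten; the order of the two holds, with the methoxy member the lower in electronic energy as in free energy.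

How often such an estimate holds was counted on some computed cases of the class; for further cases it may hold less often.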